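The ring of five atoms in which the bonds change belongs to the transition state of this step: `C/[N:8]=[N+:9](\C)[N-:5]c1ccc(Br)cc1.Br[C:7]#[CH:1]>>C[N:8]1[N:9](C)[N:5](c2ccc(Br)cc2)[CH:1]=[C:7]1Br`.

Take the nitrogen partner atom by atom, as `C/[N:8]=[N+:9](\C)[N-:5]c1ccc(Br)cc1`. N8 carries a methyl group and is double-bonded to N9. N9 carries the second methyl group and the formal positive charge. N5 is joined to N9 by a single bond, and it carries the formal negative charge and the bromophenyl ring. That makes an open chain of three nitrogens with the positive charge in the middle, and its two ends are N8 and N5.

The other partner, `[CH:1]#[C:7]Br`, is a very plain molecule. It has two carbons joined by a triple bond. C7 bears the bromine and C1 bears the hydrogen.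

Now read across to the product, `C[N:8]1[C:7](Br)=[CH:1][N:5](c2ccc(Br)cc2)[N:9]1C`. Each end of the nitrogen chain has picked up one alkyne carbon: N8 is bonded to C7, and N5 is bonded to C1. Two bonds form in this step, and the three nitrogens and the two carbons close into a ring of five atoms as drawn. The bromine on C7 ends up on the ring carbon next to N8, and the hydrogen on C1 ends up on the ring carbon next to N5. N8-N9 drops to a single bond. The triple bond of the alkyne is a double bond in the ring. The formal charges are gone from the drawing, and every nitrogen in the product is neutral. The methyl groups stay on N8 and N9, and the bromophenyl ring stays on N5.

How high is the barrier on the way to this ring?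

Each number in a solvent rests on single points at the gas-phase geometries, in electronic energy at B3LYP-D3(BJ)/def2-SVP, and is set against the gas phase; the barrier is counted from the complex of the two partners; up to 0.5 kcal/mol counts as about the same. The calculation gives this step a barrier of 17.6 kcal/mol in the gas phase. For acetonitrile, the conductor-like model raises the barrier by 1.1 kcal/mol; SMD raises it by 0.5 kcal/mol: the second counts as about the same as in the gas phase. For toluene, the conductor-like model raises the barrier by 0.6 kcal/mol; SMD lowers it by 0.1 kcal/mol: the second counts as about the same as in the gas phase. Between the two solvents in the conductor-like model the barrier differs by 0.5 kcal/mol, which counts as about the same. By charge is meant the IAO charge. The labelled atoms are the chain nitrogens N8, N9 and N5 and the alkyne carbons C7 and C1: N8-C7 and N5-C1 are the new bonds, N8-N9 drops to a single bond, and C7-C1 goes from triple to double as drawn. At the transition state the labelled atoms bear 0.25 e less charge, signs aside, than at the reactant end of the path. In every 100 steps computed alike whose labelled atoms bear over 0.10 e less charge, signs aside, at the transition state, acetonitrile in the conductor-like model lowers the barrier in 31, raises it in 34 and leaves it about the same in 35: this step belongs to the 34 with the higher barrier; in SMD acetonitrile leaves this step's barrier about the same.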